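Bonds to make and break, read off `N#C[C:3]#[N+:7][O-:2].COC(=O)[CH:8]=[C:9](C)C>>COC(=O)[C@@H:8]1[O:2][N:7]=[C:3](C#N)[C:9]1(C)C`: C3-C9 and O2-C8 are the two to make, and no bond is marked to break outright. The step drawn here, read from left to right, is a 1,3-dipolar cycloaddition of a nitrile oxide to an alkene.

The nitrile oxide is `N#C[C:3]#[N+:7][O-:2]`. Its chain runs from the cyano group to C3, on to N7 by a triple bond, and then to O2. N7 carries the formal plus charge and O2 the formal minus charge, and the molecule as a whole is neutral. C3 has the cyano group as its one substituent, and O2 is bonded to N7 alone.

The alkene is `COC(=O)[CH:8]=[C:9](C)C`, an unsaturated methyl ester. C8 and C9 are joined by the double bond. C8 carries one hydrogen and the methyl ester group, attached through its carbonyl carbon. C9 carries two methyl groups and no hydrogen. The two alkene ends differ, and the reaction as drawn pairs them in one specific way: C3 bonds to the dimethyl end, C9, and O2 bonds to the ester end, C8.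

Beside the two new bonds, C3-N7 drops to a double bond and C9-C8 drops to a single bond. N7-O2 is drawn as a single bond on both sides, and the formal charges on N7 and O2 are absent from the product.

The product, `COC(=O)[C@@H:8]1[O:2][N:7]=[C:3](C#N)[C:9]1(C)C`, has a new ring of five atoms: O2, N7, C3, C9 and C8. In it, C3 bears the cyano group, C9 bears its two methyl groups, and C8 bears its hydrogen, the ester group and O2, and is drawn as a stereocentre.

Gas phase, electronic energies, barriers from the separated molecules; the geometries come from B3LYP-D3(BJ)/def2-SVP. The barrier of this step: 18.2 kcal/mol at M06-2X/def2-TZVP; 14.7 kcal/mol at ωB97M-V/def2-TZVP; the move, -3.5 kcal/mol. Over 1,453 steps of the class, computed alike, that change has a median of -3.1 kcal/mol; its middle eight tenths run from -3.7 kcal/mol to -2.2 kcal/mol: this step lies inside that span. A next step of this class computed alike: its barrier at M06-2X/def2-TZVP plus the class's median, give or take 0.9 kcal/mol, is what to expect at ωB97M-V/def2-TZVP: it held in eight of ten or more of these steps. For this step too the sum came within the allowance: 15.1 kcal/mol, 0.4 kcal/mol from its barrier at ωB97M-V/def2-TZVP.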